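`C/[N:2]=[N+:7](\C)[N-:3]C(=O)C(F)(F)F.FC(F)[C:5]#[CH:6]>>C[N:2]1[N:7](C)[N:3](C(=O)C(F)(F)F)[C:5](C(F)F)=[CH:6]1`

`C/[N:2]=[N+:7](\C)[N-:3]C.FC(F)[C:5]#[CH:6]>>C[N:2]1[N:7](C)[N:3](C)[C:5](C(F)F)=[CH:6]1`

The pair shown is made of two reactions of a single class: each time, from left to right as drawn, a 1,3-dipolar cycloaddition of an azimine to an alkyne.

One group is changed between the two drawings: the substituent on N3, a trifluoroacetyl group in the trifluoroacetyl member and a methyl group in the methyl member. On the left-hand side of each reaction stand two molecules. One is an open chain of three nitrogens, N2, N7 and N3, in that order. N2 carries a methyl group and is double-bonded to N7; N7 carries a methyl group and a formal positive charge; N3 carries the formal negative charge and the changed group. The other molecule, the same in both members, is an alkyne: C6, which bears a hydrogen, is triple-bonded to C5, which bears a difluoromethyl group. On the right-hand side of each reaction stands one molecule with a ring of five atoms, N2, N7, N3, C5 and C6, and no formal charges. Two bonds are new there, N2-C6 and N3-C5. N2-N7 drops to a single bond, and C6-C5 drops to a double bond. No bond is gone outright: every pair of atoms joined on the left-hand side is still joined on the right-hand side. On both sides the changed group sits directly on N3, one end of the new N3-C5 bond. In the trifluoroacetyl member a carbonyl carbon is the atom bonded to N3, and it carries the trifluoromethyl group; in the methyl member the methyl carbon is bonded to N3.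

What is compared throughout is the electronic reaction energy in the gas phase; a difference of 1.0 kcal/mol or less is too close to call; above that, the lower reaction energy is the more negative or less positive one; either member's reaction energy is a difference between the separate, relaxed molecules of the two sides: right-hand side less left-hand side; the structures of reactants and products were optimised once, at B3LYP-D3(BJ)/def2-SVP, and both levels use them.

At B3LYP/def2-SVP the trifluoroacetyl member shows a reaction energy of -61.7 kcal/mol, the methyl member one of -52.9 kcal/mol, so that the trifluoroacetyl member lies 8.8 kcal/mol lower.

Taken at B3LYP-D3(BJ)/def2-SVP, the reaction energy is -69.6 kcal/mol in the trifluoroacetyl member's case and -59.8 kcal/mol in the methyl member's; the two differ by 9.8 kcal/mol, with the trifluoroacetyl member the lower.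

The methyl member's reaction energy less the trifluoroacetyl member's equals the energy of an exchange on paper, in which the methyl member's reaction runs forwards and the trifluoroacetyl member's backwards.

Between B3LYP/def2-SVP and B3LYP-D3(BJ)/def2-SVP the shifts in reaction energy are -7.9 kcal/mol for the trifluoroacetyl member, -6.9 kcal/mol for the methyl member; with its sign, the difference is +8.8 kcal/mol before and +9.8 kcal/mol after the change, 1.0 kcal/mol apart.

From 390 reactions of this class 590 pairs were formed and counted: a pair's difference changes by a median of 0.5 kcal/mol, against 8.0 kcal/mol for a reaction energy alone, both as sizes; in eight pairs out of ten the change is 0.9 kcal/mol or less; 477 pairs can be ranked at B3LYP/def2-SVP, and at B3LYP-D3(BJ)/def2-SVP the ranking is unchanged in 439, reversed in none and lost, as too close, in 38; this pair is one of the pairs counted for the class.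

For a pair of the class that was not counted, the difference at B3LYP/def2-SVP serves as the estimate at B3LYP-D3(BJ)/def2-SVP, to within 0.9 kcal/mol eight times out of ten; the ranking is kept in 439 of 477 ranked pairs; single reaction energies are shifted at least twice as much, 8.0 kcal/mol against 0.5 kcal/mol in the median; the 0.9 kcal/mol reflects how the differences scatter, not how accurate either level is.

Carried over unchanged, this pair's difference would be off by 1.0 kcal/mol, outside the 0.9 kcal/mol allowed; at B3LYP/def2-SVP as at B3LYP-D3(BJ)/def2-SVP, the lower reaction energy belongs to the trifluoroacetyl member.

How often such an estimate holds was counted on some computed cases of the class; for further cases it may hold less often.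

On the same geometries the more reliable ωB97M-V/def2-TZVP gives reaction energies of -65.8 kcal/mol for the trifluoroacetyl member and -58.4 kcal/mol for the methyl member.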